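Which bonds change in the step below, and how high is its barrier?

In `C[C:10]#[N+:6][CH-:8]/[CH:4]=[C:2](/c1cccc(F)c1)[CH3:3]>>C/[CH:10]=[N:6]/[CH:8]=[CH:4]\[C:2](c1cccc(F)c1)=[CH2:3]`, a methyl group sits on C10, and C2 carries a second methyl group, whose carbon is C3, together with a phenyl ring that has fluorine meta to C2. The step drawn here, read from left to right, is a [1,6] shift of hydrogen from a methyl group, cis to the dipole on the far carbon of the vinyl group, to the nitrile carbon of a C-vinyl nitrile ylide, giving a 2-azatriene.

The reactant is a nitrile ylide: C10 is joined to N6 by a triple bond, N6 bears a formal positive charge, and C8 bears a formal negative charge and one hydrogen. C8 is bonded to C4, and C4 is joined to C2 by a double bond. H3 passes from C3 to C10: the H3-C3 bond breaks and the H3-C10 bond forms. C3-C2 rises to a double bond, C2-C4 drops to a single bond, and C4-C8 rises to a double bond. The product carries no formal charges. In it, C3 is a methylene end, and C10 bears the former H3, its methyl group and a double bond to N6. Its chain has three double bonds, joining C10 to N6, C8 to C4 and C2 to C3.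

Barriers are heights above the reactant at its lowest located minimum; every structure stays as optimised in the gas phase; a solvent model changes the energy alone; all barriers rest on electronic energies from B3LYP-D3(BJ)/def2-SVP. The barrier of this step is 12.6 kcal/mol in the gas phase, 13.3 kcal/mol in a conductor-like polarizable continuum model of toluene, a shift of +0.7 kcal/mol with the change of medium. Across the 166 steps counted in this class, the barrier shifts by a median of +0.6 kcal/mol, in eight of ten steps by +0.4 kcal/mol to +0.8 kcal/mol; this step is one of the counted; it lies within that span. Where a further step of this class comes in, the barrier in the gas phase plus 0.6 kcal/mol serves as the estimate of the one in the conductor-like model of toluene, the margin being 0.2 kcal/mol (so far does the span reach from its median); the margin is as wide as the shift scatters in the class and says nothing of a model's accuracy. On the present step 12.6 kcal/mol plus 0.6 kcal/mol comes out at 13.2 kcal/mol; the barrier computed in the conductor-like model of toluene is 13.3 kcal/mol, and that leaves 0.1 kcal/mol, inside the margin; with nothing added the gap would be 0.7 kcal/mol.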